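`C[C@@H:3]([CH2:8]C#N)[N+:9](C)(C)[O-:5]`

What sits on the reacting atoms? C3 carries a methyl group and the positively charged N9, and N9 bears two methyl groups and the negatively charged O5. C8 is the neighbouring carbon, and it carries the cyano group and H8. What has to change? H8-C8 breaks, H8-O5 forms, C3-N9 breaks, and C8-C3 rises to a double bond. The products as drawn are the alkene `C/[CH:3]=[CH:8]\C#N` and the hydroxylamine `C[N:9](C)[OH:5]`. N9 and O5 carry formal charges in the reactant and none in the products.

What might one foresee from this alone? The forecaster reasoned that O5 would act as a strong internal base. It reasoned that the cyano group would make H8 more acidic and steady the negative charge developing at C8. The forecaster concluded that the barrier should lie beneath that of a plain alkyl amine oxide. The forecaster expected the loss of charge separation to be strongly favourable. It reasoned that the strong new oxygen-hydrogen bond and the conjugation of the alkene with the cyano group would help further. A clearly exothermic step should result.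

Before any number can answer this, its terms must be fixed. Energies are given in electronic energy at ωB97M-V/def2-TZVP//B3LYP-D3(BJ)/def2-SVP in the gas phase, unless something else is named, and a barrier is counted from the reactant at its lowest located minimum. How high is the saddle point, then? The calculation finds a 16.3 kcal/mol barrier in electronic energy above the reactant at its lowest located minimum at ωB97M-V/def2-TZVP//B3LYP-D3(BJ)/def2-SVP in the gas phase. The blind forecast of 22.0 kcal/mol for the barrier in electronic energy above the reactant at its lowest located minimum at ωB97M-V/def2-TZVP//B3LYP-D3(BJ)/def2-SVP in the gas phase was 5.7 kcal/mol too high. And what of the step as a whole? The two sides stand apart by a reaction energy of 5.0 kcal/mol in electronic energy between the separate, relaxed molecules of the two sides at ωB97M-V/def2-TZVP//B3LYP-D3(BJ)/def2-SVP in the gas phase. The blind forecast of -17.0 kcal/mol for the reaction energy in electronic energy between the separate, relaxed molecules of the two sides at ωB97M-V/def2-TZVP//B3LYP-D3(BJ)/def2-SVP in the gas phase was 22.0 kcal/mol too low.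

Is that first barrier the only one worth quoting? Once vibrations are counted, there is a 13.3 kcal/mol barrier in electronic energy with zero-point energy above the reactant at its lowest located minimum at ωB97M-V/def2-TZVP//B3LYP-D3(BJ)/def2-SVP in the gas phase. As an enthalpy, the same saddle point stands at a 13.2 kcal/mol barrier in enthalpy above the reactant at its lowest located minimum at ωB97M-V/def2-TZVP//B3LYP-D3(BJ)/def2-SVP in the gas phase. The free energy of activation is the difference in Gibbs free energy between the saddle point and the reactant, the quantity that enters the rate constant of transition-state theory. Here the calculation arrives at a 13.4 kcal/mol barrier in free energy (harmonic, 1 atm) above the reactant at its lowest located minimum at ωB97M-V/def2-TZVP//B3LYP-D3(BJ)/def2-SVP in the gas phase. Does the handling of the soft vibrations matter? That treatment yields a 13.4 kcal/mol barrier in free energy (low modes after Grimme, 1 atm) above the reactant at its lowest located minimum at ωB97M-V/def2-TZVP//B3LYP-D3(BJ)/def2-SVP in the gas phase. And the standard state? The change of state yields a 13.4 kcal/mol barrier in free energy (harmonic, 1 M) above the reactant at its lowest located minimum at ωB97M-V/def2-TZVP//B3LYP-D3(BJ)/def2-SVP in the gas phase, and with both choices made there is a 13.4 kcal/mol barrier in free energy (low modes after Grimme, 1 M) above the reactant at its lowest located minimum at ωB97M-V/def2-TZVP//B3LYP-D3(BJ)/def2-SVP in the gas phase. The geometry's own level offers a second view of these terms. Going from electronic energy to electronic energy with zero-point energy at B3LYP-D3(BJ)/def2-SVP in the gas phase lowers the barrier, counted from the reactant at its lowest located minimum, by 3.0 kcal/mol, and going from electronic energy to enthalpy at B3LYP-D3(BJ)/def2-SVP in the gas phase lowers the barrier, counted from the reactant at its lowest located minimum, by 3.2 kcal/mol. Going from electronic energy to free energy (harmonic, 1 atm) at B3LYP-D3(BJ)/def2-SVP in the gas phase lowers the barrier, counted from the reactant at its lowest located minimum, by 2.9 kcal/mol.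

What if the method alone is changed? Keeping the structures of the saddle point and of the minima on both sides as B3LYP-D3(BJ)/def2-SVP gave them, the barrier in electronic energy above the reactant at its lowest located minimum in the gas phase is 11.5 kcal/mol at B3LYP-D3(BJ)/def2-SVP, 14.6 kcal/mol at B3LYP-D3(BJ)/def2-TZVP, 16.3 kcal/mol at ωB97X-D/6-311+G(d,p) and 16.3 kcal/mol at ωB97M-V/def2-TZVP. Going from B3LYP-D3(BJ)/def2-SVP to B3LYP-D3(BJ)/def2-TZVP//B3LYP-D3(BJ)/def2-SVP, in electronic energy in the gas phase, raises the barrier, counted from the reactant at its lowest located minimum, by 3.1 kcal/mol, and going from B3LYP-D3(BJ)/def2-SVP to ωB97X-D/6-311+G(d,p)//B3LYP-D3(BJ)/def2-SVP, in electronic energy in the gas phase, raises the barrier, counted from the reactant at its lowest located minimum, by 4.7 kcal/mol.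

One question remains: what does a surrounding medium do? Going from the gas phase to a conductor-like polarizable continuum model of acetonitrile at B3LYP-D3(BJ)/def2-SVP, in electronic energy, moves the barrier, counted from the reactant at its lowest located minimum, by 0.6 kcal/mol, which counts as about the same, and going from the gas phase to the SMD (solvation model based on density) continuum model of acetonitrile at B3LYP-D3(BJ)/def2-SVP, in electronic energy, lowers the barrier, counted from the reactant at its lowest located minimum, by 1.2 kcal/mol. Going from the gas phase to a conductor-like polarizable continuum model of toluene at B3LYP-D3(BJ)/def2-SVP, in electronic energy, moves the barrier, counted from the reactant at its lowest located minimum, by 0.4 kcal/mol, which counts as about the same, and going from the gas phase to the SMD (solvation model based on density) continuum model of toluene at B3LYP-D3(BJ)/def2-SVP, in electronic energy, moves the barrier, counted from the reactant at its lowest located minimum, by 0.9 kcal/mol, which counts as about the same.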